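Take the step as drawn: `COC/[CH:6]=[N+:4]1/CCC(=O)[N-:9]1.N#CC[N:8]=[CH2:5]>>COC[C@H:6]1[N:4]2CCC(=O)[N:9]2[N:8](CC#N)[CH2:5]1`. What stands on the reacting atoms? C6 carries one hydrogen and a methoxymethyl group, and it is doubly bonded to N4, the formally positive nitrogen of a five-membered ring. N9, the formally negative nitrogen of that ring, is bonded directly to N4 and to the ring's carbonyl carbon. In the partner, C5 is a methylene end doubly bonded to N8, and N8 carries the cyanomethyl group. Two bonds form: C6-C5 and N9-N8. C6-N4 drops to a single bond, and C5-N8 drops to a single bond. As drawn, from left to right, this step is a 1,3-dipolar cycloaddition of an azomethine imine to an imine. This way round is one of two ways in which these two partners could add; calculation alone does not settle which way such partners take in an experiment.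

A sceptic asks of any barrier where its structures come from. Here the saddle point and the minima on both sides were optimised at B3LYP-D3(BJ)/def2-SVP in the gas phase. This saddle point has the exo shape: the cyanomethyl group on N8 points away from N4, the middle atom of the dipole. Both M06-2X/def2-TZVP and ωB97M-V/def2-TZVP enter as single points on those structures. What has to be known next? How high is the barrier where the structures were optimised? What do the two single-point levels give for this one saddle point? And how far does each of them stand from the starting figure?

Unless something else is named, an energy here is an electronic energy at B3LYP-D3(BJ)/def2-SVP in the gas phase and a barrier is counted from the separated molecules. For the optimised structures, the calculation arrives at a 7.0 kcal/mol barrier at B3LYP-D3(BJ)/def2-SVP in the gas phase, in electronic energy, above the separated molecules. The first single point brings a 15.7 kcal/mol barrier at M06-2X/def2-TZVP//B3LYP-D3(BJ)/def2-SVP in the gas phase, in electronic energy, above the separated molecules. The second single point comes to a 13.9 kcal/mol barrier at ωB97M-V/def2-TZVP//B3LYP-D3(BJ)/def2-SVP in the gas phase, in electronic energy, above the separated molecules.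

What about the two ends of the step, with the saddle point left aside? The optimised minima come with a -16.7 kcal/mol reaction energy at B3LYP-D3(BJ)/def2-SVP in the gas phase, in electronic energy, between the separate, relaxed molecules of the two sides. The first single point on them yields a -13.6 kcal/mol reaction energy at M06-2X/def2-TZVP//B3LYP-D3(BJ)/def2-SVP in the gas phase, in electronic energy, between the separate, relaxed molecules of the two sides. The second one yields a -16.9 kcal/mol reaction energy at ωB97M-V/def2-TZVP//B3LYP-D3(BJ)/def2-SVP in the gas phase, in electronic energy, between the separate, relaxed molecules of the two sides.

That leaves the last question, the size of each shift in the barrier, asked in the same order as before. Going from B3LYP-D3(BJ)/def2-SVP to M06-2X/def2-TZVP//B3LYP-D3(BJ)/def2-SVP, in electronic energy in the gas phase, raises the barrier, counted from the separated molecules, by 8.7 kcal/mol. For the remaining single point, going from B3LYP-D3(BJ)/def2-SVP to ωB97M-V/def2-TZVP//B3LYP-D3(BJ)/def2-SVP, in electronic energy in the gas phase, raises the barrier, counted from the separated molecules, by 6.9 kcal/mol.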